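Student: For `N(c1nc2n(c[n+](c2c([O-])n1)C)CC(c1[cH:3][cH:7][c:6](O)c(c1)C(=O)N)=O)C(C)=O.[C:1](F)(F)F>>C(C1=[C:6](O)[C@@H:7]([C:1](F)(F)F)[CH:3]C(C(Cn2c[n+](C)c3c2nc(NC(C)=O)nc3[O-])=O)=C1)(N)=O`, how large is the barrier, and how long is C7-C1 at the saddle?

Tutor: The forecaster pictured an electrophilic trifluoromethyl radical meeting an aromatic ring carbon. Before we go on with that thought, look at what the drawing gives anyone. The six-membered ring of the substrate bears a hydroxyl group on C6, and its neighbour C7 bears a hydrogen. The radical carbon C1 bears three fluorines. One new bond forms, C7-C1. In the product, C7 carries the trifluoromethyl group as well as its hydrogen, C3 is drawn as the radical centre, and C3-C7 and C7-C6 are drawn as single bonds.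

Now back to the forecaster. The forecaster reasoned that the hydroxyl group would be the main activator of the ring. It argued that donation toward C7 should suit a radical with a low-lying singly occupied orbital. The forecaster judged that this radical would add to arenes very easily, and it expected a very small electronic barrier. The forecaster reasoned that a strongly exothermic addition should have an early transition state. The forecaster concluded that the free energy barrier would be governed by the entropy lost on bringing two species together, and that weak attraction would offset part of it. It expected the early transition state to leave the forming bond long.

Now let us take the calculated numbers patiently, one at a time.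

The change drawn is an addition of a small carbon radical to a carbon of a six-membered aromatic ring.

Both geometries and energies come from a neural network potential, OrbMol v2.

In this answer, barriers count from the separated molecules, as gas-phase free energy (298 K and 1 atm, low modes after Grimme).

For your first question, the calculation arrives at a barrier that comes to 15.9 kcal/mol. The path started from a single initial conformer.

The blind forecast of 10.5 kcal/mol for the barrier proved 5.4 kcal/mol too low.

Beside that stands a reaction energy of -8.8 kcal/mol between the separate, relaxed molecules of the two sides.

Let us turn to the geometry. The ring around C7 shows C3-C7 of length 1.37 Å at the path's start and C7-C6 at 1.40 Å at the reactant end. Then come C3-C7 at 1.40 Å in the transition structure and C7-C6 at 1.43 Å at the saddle point. Then come C3-C7 at 1.49 Å at the product end and C7-C6 at 1.51 Å at the path's end. The new bond has C7-C1 of length 1.54 Å at the end of the path.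

That leaves your second question. The optimised structure of the saddle point has C7-C1 of length 2.16 Å at the transition state. The forecast of 2.35 Å for C7-C1 lay 0.19 Å too long. The potential stands in for ωB97M-V in def2-TZVPD. The energy of the separated reactants was raised by four tenths of a kcal/mol, a shift fitted to DFT on steps of this kind.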